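`C[c:9]1[n:11][n:8][cH:6][n:5][n:4]1.C[Si](C)(C)[C:3]#[CH:10]>>C[Si](C)(C)[C:3]1=[CH:10][C@:9]2(C)[N:11]=[N:8][C@H:6]1[N:5]=[N:4]2`

`C[c:9]1[n:11][n:8][cH:6][n:5][n:4]1.[CH:10]#[CH:3]>>C[C@@:9]12[N:11]=[N:8][C@@H:6]([N:5]=[N:4]1)[CH:3]=[CH:10]2`

Taken from left to right as drawn, each of the two reactions is a Diels-Alder reaction of an azine with an alkyne.

Same in both: the trimethylsilyl member and the hydrogen member start from one azine, a six-membered ring running C9, N11, N8, C6, N5, N4, with a methyl group on C9 and a hydrogen on C6. Beside it on the left-hand side stands an alkyne, with a triple bond between C3 and C10. The right-hand side of each reaction is a single bicyclic molecule: C9 and C6 are the bridgeheads, and three two-atom bridges link them, namely N11-N8, N4-N5 and C10-C3.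

Bonds, for both members alike: C9-C10 and C6-C3 form, and the right-hand side has them as new carbon-carbon single bonds. C10-C3 is a double bond on the right. N4-N5 and N11-N8 rise to double bonds. C9-N4, C9-N11, N5-C6 and N8-C6 drop to single bonds. No pair of atoms bonded on the left ends up unbonded.

The one changed group is the one on C3: a trimethylsilyl group, attached through silicon, in the trimethylsilyl member, and a hydrogen in the hydrogen member. That group sits directly on an atom whose bonds change, on both sides of the reaction. On the right-hand side, C3 is the alkene carbon bonded to C6.

The structures of reactants and products were optimised once, at B3LYP-D3(BJ)/def2-SVP, and their harmonic frequencies come from that level too; the reaction energies compared come from the single level B3LYP-D3(BJ)/def2-SVP, for the gas phase; one definition serves both members: right-hand side less left-hand side, taken between the separate, relaxed molecules of the two sides; reaction energies are ranked with their signs, the more negative being the lower, and not ranked at 1.0 kcal/mol or less apart; in the free energies the temperature is 298.15 K and each molecule is an ideal gas at 1 atm; both reactions join two molecules into one; the entropy lost with the free motion of two molecules enters only the free energy, with a plus sign.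

In electronic energy the trimethylsilyl member shows a reaction energy of -36.3 kcal/mol, the hydrogen member one of -41.8 kcal/mol; the difference comes to 5.5 kcal/mol, and the lower value belongs to the hydrogen member.

The trimethylsilyl member has a reaction energy of -19.2 kcal/mol in free energy, the hydrogen member one of -24.9 kcal/mol, so that the hydrogen member lies 5.7 kcal/mol lower.

Run the hydrogen member's reaction forwards and the trimethylsilyl member's backwards, on paper: the energy of that exchange is the hydrogen member's reaction energy less the trimethylsilyl member's.

From electronic energy to free energy, +17.1 kcal/mol is the shift of the trimethylsilyl member's reaction energy and +16.9 kcal/mol that of the hydrogen member's; the difference was -5.5 kcal/mol and becomes -5.7 kcal/mol: a change of 0.2 kcal/mol.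

For 100 counted pairs from 84 reactions of the class, a reaction energy shifts by 16.9 kcal/mol in the median, a difference by 1.0 kcal/mol (sizes only); eight in ten differences change by 1.6 kcal/mol at most; for the 82 pairs that can be ranked in electronic energy, the ranking in free energy is the same in 77, reversed in none and too close to call in 5; the pairs counted for the class include this pair.

If a further pair from the class is to be judged, take the difference as it stands in electronic energy and use that value in free energy: eight pairs out of ten stay within 1.6 kcal/mol; the lower member stays the lower in 77 of 82 pairs that can be ranked; for a single reaction energy the median shift is 16.9 kcal/mol: at least twice a difference's 1.0 kcal/mol; the accuracy of the harmonic treatment is not what these counts test.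

This pair's own difference changes by 0.2 kcal/mol between the two settings, within the rule's 1.6 kcal/mol; in electronic energy as in free energy, the lower reaction energy belongs to the hydrogen member.

How often such an estimate holds was counted on some computed cases of the class; for further cases it may hold less often.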